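In `C=C[C:3]#[N+:5][O-:4]` a vinyl group sits on C3, C3 is joined by a triple bond to N5, and N5 bears a formal positive charge and carries O4, which bears a formal negative charge. In `CC(=O)[C:1]#[CH:6]` an acetyl group sits on C1, and C6, the other alkyne carbon, bears a hydrogen. The step as drawn is `C=C[C:3]#[N+:5][O-:4].CC(=O)[C:1]#[CH:6]>>C=C[c:3]1[n:5][o:4][c:1](C(C)=O)[cH:6]1`.

As drawn, from left to right, this step is a 1,3-dipolar cycloaddition of a nitrile oxide to an alkyne.

Two bonds form, C3-C6 and O4-C1, and the product has a five-membered ring. The acetyl group stays on C1, now next to O4, and the vinyl group stays on C3, now next to N5.

From these structures one would expect the acetyl group to pull density out of the triple bond, and that should help the barrier. The forecaster reasoned that the linear alkyne would have to bend, which should cost energy. The forecaster judged the vinyl group to be roughly neutral. For the overall energy, the forecaster reasoned that two pi bonds would be traded for two sigma bonds. It reasoned that forming the new ring and consuming the high-energy dipole should release further energy.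

How high is the climb? For this question and those behind it, what follows is electronic energy at ωB97M-V/def2-TZVP on geometries from B3LYP-D3(BJ)/def2-SVP in the gas phase, with each barrier counted from the separated molecules, wherever nothing else is named. The step has a barrier of 12.8 kcal/mol above the separated molecules, in electronic energy at ωB97M-V/def2-TZVP//B3LYP-D3(BJ)/def2-SVP in the gas phase.

The blind forecast of 12.0 kcal/mol for the barrier in electronic energy above the separated molecules at ωB97M-V/def2-TZVP//B3LYP-D3(BJ)/def2-SVP in the gas phase came out 0.8 kcal/mol too low, which counts as a hit.

That figure is one of several for the same saddle point. Zero-point energy gives a barrier of 13.5 kcal/mol above the separated molecules, in electronic energy with zero-point energy at ωB97M-V/def2-TZVP//B3LYP-D3(BJ)/def2-SVP in the gas phase. The enthalpy of activation is the heat taken up at constant pressure in going from the separated molecules to the saddle point. The calculation places it at a barrier of 13.1 kcal/mol above the separated molecules, in enthalpy at ωB97M-V/def2-TZVP//B3LYP-D3(BJ)/def2-SVP in the gas phase. Free energy brings a barrier of 25.3 kcal/mol above the separated molecules, in free energy (harmonic, 1 atm) at ωB97M-V/def2-TZVP//B3LYP-D3(BJ)/def2-SVP in the gas phase. Treating the low modes after Grimme yields a barrier of 26.1 kcal/mol above the separated molecules, in free energy (low modes after Grimme, 1 atm) at ωB97M-V/def2-TZVP//B3LYP-D3(BJ)/def2-SVP in the gas phase. The molar standard state then gives a barrier of 23.4 kcal/mol above the separated molecules, in free energy (harmonic, 1 M) at ωB97M-V/def2-TZVP//B3LYP-D3(BJ)/def2-SVP in the gas phase. With the Grimme treatment, that standard state gives a barrier of 24.2 kcal/mol above the separated molecules, in free energy (low modes after Grimme, 1 M) at ωB97M-V/def2-TZVP//B3LYP-D3(BJ)/def2-SVP in the gas phase.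

The choice of functional and basis set is a separate matter from the kind of energy. On the geometries optimised at B3LYP-D3(BJ)/def2-SVP, the saddle point's and those of the minima on both sides, the barrier in electronic energy above the separated molecules in the gas phase comes to 7.8 kcal/mol at B3LYP-D3(BJ)/def2-SVP, 14.0 kcal/mol at M06-2X/6-311+G(d,p), 15.3 kcal/mol at M06-2X/def2-TZVP and 12.8 kcal/mol at ωB97M-V/def2-TZVP. Taken one at a time, set against B3LYP-D3(BJ)/def2-SVP, M06-2X/6-311+G(d,p)//B3LYP-D3(BJ)/def2-SVP raises the barrier, counted from the separated molecules, by 6.2 kcal/mol; both barriers are in electronic energy in the gas phase. In the same comparison, set against B3LYP-D3(BJ)/def2-SVP, M06-2X/def2-TZVP//B3LYP-D3(BJ)/def2-SVP raises the barrier, counted from the separated molecules, by 7.5 kcal/mol; both barriers are in electronic energy in the gas phase.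

Solvent comes last, and here the reference is the geometry's own level. In the first case, at B3LYP-D3(BJ)/def2-SVP, in electronic energy, a conductor-like polarizable continuum model of acetonitrile in place of the gas phase moves the barrier, counted from the separated molecules, by 1.0 kcal/mol: the two values count as about the same. Next, at B3LYP-D3(BJ)/def2-SVP, in electronic energy, the SMD (solvation model based on density) continuum model of acetonitrile in place of the gas phase moves the barrier, counted from the separated molecules, by 0.7 kcal/mol: the two values count as about the same. Turning to the second medium, at B3LYP-D3(BJ)/def2-SVP, in electronic energy, a conductor-like polarizable continuum model of toluene in place of the gas phase moves the barrier, counted from the separated molecules, by 0.6 kcal/mol: the two values count as about the same. Finally, at B3LYP-D3(BJ)/def2-SVP, in electronic energy, the SMD (solvation model based on density) continuum model of toluene in place of the gas phase raises the barrier, counted from the separated molecules, by 1.1 kcal/mol.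

Where does the step lead? The path has a -80.8 kcal/mol reaction energy between the minima at the two ends of the path, in electronic energy at ωB97M-V/def2-TZVP//B3LYP-D3(BJ)/def2-SVP in the gas phase. The geometry's own level gives a -75.6 kcal/mol reaction energy between the minima at the two ends of the path, in electronic energy at B3LYP-D3(BJ)/def2-SVP in the gas phase. The step also has a -88.0 kcal/mol reaction energy between the separate, relaxed molecules of the two sides, in electronic energy at ωB97M-V/def2-TZVP//B3LYP-D3(BJ)/def2-SVP in the gas phase.

The blind forecast of -70.0 kcal/mol for the reaction energy in electronic energy between the separate, relaxed molecules of the two sides at ωB97M-V/def2-TZVP//B3LYP-D3(BJ)/def2-SVP in the gas phase came out 18.0 kcal/mol too high.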